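The question is which bonds differ between the two sides of this step, between which labelled atoms, and what stands at those atoms. The groups at the reacting atoms can be read off the reaction as drawn: `C[N:5]([C:7](c1ccc(Br)cc1)=[O:2])[SiH:1](C)C>>C/[N:5]=[C:7](\c1ccc(Br)cc1)[O:2][SiH:1](C)C`. The step drawn here, read from left to right, is a 1,3-shift of a silyl group from nitrogen to oxygen. On the left stands an amide whose nitrogen, N5, carries three groups: a methyl group, the dimethylsilyl group through Si1, and the acyl carbon C7. Si1 bears one hydrogen atom beside its two methyl groups. C7 carries O2 by a double bond and a benzene ring with a bromine atom para to C7. O2 has C7 as its only partner on this side. On the right stands the isomeric silyl imidate, a neutral molecule in which O2 links C7 to Si1 and N5 holds only its methyl group and C7. Si1-O2 is the new bond, and Si1-N5 is gone. N5-C7, single on the left, rises to a double bond. C7-O2, double on the left, drops to a single bond. Reaction energies are differences between the reactant and the product, each at its lowest located minimum; both levels are run on one set of geometries, from B3LYP-D3(BJ)/def2-SVP; all energies are electronic energies in the gas phase. At B3LYP/def2-SVP this step's reaction energy is 1.9 kcal/mol; at B3LYP-D3(BJ)/def2-SVP it is 3.3 kcal/mol; that is a shift of +1.4 kcal/mol. In this class, with 198 steps counted, the same change of level shifts the reaction energy by +1.9 kcal/mol in the median, by +1.0 kcal/mol to +3.6 kcal/mol in eight of ten; this step, one of those counted, lies inside that span. On a further step of the class, the estimate of the reaction energy at B3LYP-D3(BJ)/def2-SVP is the value at B3LYP/def2-SVP plus 1.9 kcal/mol, allowing 1.7 kcal/mol, that span's farthest reach from its median; the margin is on the shift between the two levels alone, not on how accurate either level is. For this step the rule yields 1.9 kcal/mol plus 1.9 kcal/mol, that is 3.8 kcal/mol; the calculation at B3LYP-D3(BJ)/def2-SVP has 3.3 kcal/mol, 0.5 kcal/mol away, inside the margin.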